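I start with the groups on the reacting atoms in `CCC[C:5]#[N+:7][S-:1].C/[CH:4]=[CH:2]\C=O>>CCC[C:5]1=[N:7][S:1][C@@H:4](C)[C@H:2]1C=O`. C5 carries a propyl chain and sits in a triple bond to N7, which bears a positive charge and holds S1, with its negative charge, at the end. On the alkene, C4 carries a methyl group and C2 carries an aldehyde group. C5-C2 and S1-C4 are the new bonds. C2-C4 drops to a single bond, and C5-N7 is triple on the left and double on the right. The product is a five-membered ring with sulfur and nitrogen side by side. The step drawn here, read from left to right, is a 1,3-dipolar cycloaddition of a nitrile sulfide to an alkene.

When somebody quotes me the barrier for this step, what exactly am I being told? Which kind of energy is it, and where does the count start? Unless something else is named, an energy here is an electronic energy at ωB97M-V/def2-TZVP on geometries from B3LYP-D3(BJ)/def2-SVP in the gas phase, and a barrier is counted from the separated molecules. On that footing, the step has a barrier of 2.9 kcal/mol in electronic energy above the separated molecules at ωB97M-V/def2-TZVP//B3LYP-D3(BJ)/def2-SVP in the gas phase.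

Now I go through the kinds of energy, one at a time. Zero-point energy is the vibrational energy that every molecule keeps even at absolute zero. Including it, the step shows a barrier of 4.4 kcal/mol in electronic energy with zero-point energy above the separated molecules at ωB97M-V/def2-TZVP//B3LYP-D3(BJ)/def2-SVP in the gas phase. Enthalpy gives a barrier of 3.6 kcal/mol in enthalpy above the separated molecules at ωB97M-V/def2-TZVP//B3LYP-D3(BJ)/def2-SVP in the gas phase. The next entry is a barrier of 18.2 kcal/mol in free energy (harmonic, 1 atm) above the separated molecules at ωB97M-V/def2-TZVP//B3LYP-D3(BJ)/def2-SVP in the gas phase. A different treatment of the low modes brings a barrier of 18.4 kcal/mol in free energy (low modes after Grimme, 1 atm) above the separated molecules at ωB97M-V/def2-TZVP//B3LYP-D3(BJ)/def2-SVP in the gas phase. With the standard state changed, the same saddle point stands at a barrier of 16.5 kcal/mol in free energy (low modes after Grimme, 1 M) above the separated molecules at ωB97M-V/def2-TZVP//B3LYP-D3(BJ)/def2-SVP in the gas phase. Its harmonic counterpart is a barrier of 16.3 kcal/mol in free energy (harmonic, 1 M) above the separated molecules at ωB97M-V/def2-TZVP//B3LYP-D3(BJ)/def2-SVP in the gas phase.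

What happens if the count starts somewhere else? The calculation gives a barrier of 12.7 kcal/mol in electronic energy above the complex of the two partners at ωB97M-V/def2-TZVP//B3LYP-D3(BJ)/def2-SVP in the gas phase. The free-energy counterpart from that same complex is a barrier of 14.7 kcal/mol in free energy (low modes after Grimme, 1 atm) above the complex of the two partners at ωB97M-V/def2-TZVP//B3LYP-D3(BJ)/def2-SVP in the gas phase. As for the distance between the two zeros, counted from the complex of the two partners the barrier in electronic energy at B3LYP-D3(BJ)/def2-SVP in the gas phase is 11.8 kcal/mol higher than counted from the separated molecules. The depth of the complex is no sharp number here: in a double-zeta basis close partners borrow each other's basis functions, and that lowers both the complex and the transition state by a few kcal/mol against the separated molecules.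

Where does the step lead? The path ends with a reaction energy of -24.6 kcal/mol in electronic energy between the minima at the two ends of the path at B3LYP-D3(BJ)/def2-SVP in the gas phase. It also shows a reaction energy of -35.0 kcal/mol in electronic energy between the minima at the two ends of the path at ωB97M-V/def2-TZVP//B3LYP-D3(BJ)/def2-SVP in the gas phase.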